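Notes on one dipole, one alkyne and two ways of joining them. In `c1ccc([C:7]#[N+:8][CH2-:3])cc1` the phenyl ring sits on C7, N8 is the middle atom with the formal positive charge, and C3 is a methylene end with the formal negative charge. In `C[C:6]#[C:2]C(F)(F)F` the two triple-bonded carbons carry different groups: C6 has a methyl group and C2 has a trifluoromethyl group. Each end of the three-atom unit can go to either alkyne carbon, which gives a fork. Path 1, drawn as `c1ccc([C:7]#[N+:8][CH2-:3])cc1.C[C:6]#[C:2]C(F)(F)F>>C[C:6]1=[C:2](C(F)(F)F)[CH2:3][N:8]=[C:7]1c1ccccc1`, makes two new bonds: C7-C6 forms and C3-C2 forms. Path 2, drawn as `c1ccc([C:7]#[N+:8][CH2-:3])cc1.C[C:6]#[C:2]C(F)(F)F>>C[C:6]1=[C:2](C(F)(F)F)[C:7](c2ccccc2)=[N:8][CH2:3]1`, swaps the partners: C7-C2 forms and C3-C6 forms. The products are `C[C:6]1=[C:2](C(F)(F)F)[CH2:3][N:8]=[C:7]1c1ccccc1` and `C[C:6]1=[C:2](C(F)(F)F)[C:7](c2ccccc2)=[N:8][CH2:3]1`, each with a five-membered ring. In both drawn products C2 and C6 are joined by a double bond, C7 and N8 are double-bonded too, and C3 and N8 are joined by a single bond. The difference is in the neighbours: on path 1 the phenyl-bearing C7 is bonded to the methyl-bearing C6, and on path 2 it is bonded to the trifluoromethyl-bearing C2.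

The forecaster reasoned that C3 would have the largest orbital coefficient of the dipole, which is probably mistaken: in a nitrile ylide like this one, the largest filled-orbital coefficient is usually placed on the nitrile carbon, C7. The forecaster reasoned that C2 would be pulled electron-poor by the trifluoromethyl group, and it judged that C6 would have the larger empty-orbital coefficient of the alkyne. The forecaster judged that the placement of the methyl, phenyl and trifluoromethyl groups would be roughly a wash. The forecaster argued that path 2 would pair what it took to be the two large coefficients and would keep the carbanion end off the trifluoromethyl group. The forecaster expected that path 2 would have the lower barrier.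

Energies are given in electronic energy at ωB97M-V/def2-TZVP//B3LYP-D3(BJ)/def2-SVP in the gas phase and a barrier is counted from the separated molecules, unless something else is named. On the barriers themselves, the blind forecast that path 2 would have the lower barrier does not hold: the barrier in electronic energy above the separated molecules at ωB97M-V/def2-TZVP//B3LYP-D3(BJ)/def2-SVP in the gas phase on path 1, 4.2 kcal/mol, and that on path 2, 4.4 kcal/mol, are about the same.

Next, the two saddle points, one at a time. By bond order is meant the Wiberg bond order in the IAO basis, at B3LYP-D3(BJ)/def2-SVP. Start with the pairing of C7 with C6 and C3 with C2. The optimised structure has C7-C6 at 2.51 Å and C3-C2 at 2.48 Å at the transition state of path 1. C7-C6 has covered 18% of the way to its product bond order, and C3-C2 has covered 17% of the way to its product bond order. At the transition state of path 1, C7-C6 and C3-C2 are about equally far along.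

Now the other pairing, C7 with C2 and C3 with C6. Here the calculation shows C7-C2 at 2.48 Å and C3-C6 at 2.52 Å at the transition state of path 2. C7-C2 at the transition state of path 2, 2.48 Å, is shorter than C3-C6, 2.52 Å. C7-C2 has covered 17% of the way to its product bond order at the transition state of path 2, and C3-C6 has covered 18% of the way to its product bond order. At the transition state of path 2, C3-C6 and C7-C2 are about equally far along. Placed along the reaction coordinate, the transition state is early in both paths.

Setting the two barriers side by side, the barrier in electronic energy above the separated molecules at ωB97M-V/def2-TZVP//B3LYP-D3(BJ)/def2-SVP in the gas phase of path 2 and that of path 1 lie 0.2 kcal/mol apart, which counts as about the same. Path 1 and path 2 lie too close to name a winner. On the product side, the reaction energy in electronic energy between the separate, relaxed molecules of the two sides at ωB97M-V/def2-TZVP//B3LYP-D3(BJ)/def2-SVP in the gas phase on path 1, -97.6 kcal/mol, and that on path 2, -97.3 kcal/mol, are about the same. One more pair of barriers to file away: the barrier in electronic energy above the separated molecules at B3LYP-D3(BJ)/def2-SVP in the gas phase on path 1, 1.3 kcal/mol, and that on path 2, 0.7 kcal/mol, are about the same.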